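Student: How high is the barrier for this ring to give off hydrogen, and how does the transition state look?

Tutor: Let us begin with what a forecaster could see. It could see the structures, the bonds that change, the level and the medium; it could see no number of the calculation. Here is the step as drawn: `COc1ccccc1[C:2]1=[CH:8][CH2:3]C[CH2:1]1>>COc1ccccc1[C:2]1=[CH:1]C[CH:3]=[CH:8]1.[H][H]`. As drawn, from left to right, this step is a loss of dihydrogen from a five-membered ring (a 1,4-elimination across the ring).

Now read the drawing slowly. The reactant has a methoxyphenyl group on C2, and C2 is doubly bonded to C8. C3 sits next to C8 and carries H3, while C1 sits next to C2 and carries H1. A methylene carbon links C1 and C3. Across the arrow, H3-C3 breaks, C1-H1 breaks and H3-H1 forms. In the ring, C8-C2 drops to a single bond, C3-C8 rises to a double bond and C2-C1 rises to a double bond.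

The forecaster pictured the two hydrogens leaving together and the ring double bond shifting in the same motion. It reasoned that two strong carbon-hydrogen bonds would have to be largely broken before the new bond between the hydrogens gains much strength. It thought the ring should force the two hydrogens to approach each other at a cramped angle. The forecaster reasoned that the product would be a conjugated diene and that nothing in it would pull the barrier down. The methoxyphenyl group should extend conjugation into the new diene and should lower the barrier a little. The forecaster concluded with a figure for the barrier on those grounds.

For the geometry, it pictured both carbon-hydrogen bonds as clearly stretched at the transition state. The distance between the hydrogens was expected to come close to that of a free hydrogen molecule and to stay somewhat longer. The forecaster judged that the transition state would stand in the middle of the path because breaking and making should both be under way while the product would not yet be formed.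

Now let us walk along the path in the calculation. It begins from H3-C3 at 1.11 Å at the reactant end of the path and C1-H1 at 1.10 Å. Next comes C1-H1 at 1.56 Å at the transition state. The forecast of 1.45 Å for C1-H1 came out 0.11 Å too short. The other breaking bond stands with H3-C3 at 1.59 Å. The forming bond has H3-H1 at 0.99 Å. The forecast of 1.02 Å for H3-H1 came out 0.03 Å too long, which counts as a hit. The finished dihydrogen then has H3-H1 at 0.76 Å at the product end of the path.

Lengths are one view of the structure, and electrons give another. Bond orders are Wiberg bond orders in the IAO basis and charges are IAO charges, at B3LYP-D3(BJ)/def2-SVP. The two breaking bonds show a bond order of 0.38 for H3-C3 at the transition state and a bond order of 0.40 for C1-H1. The forming bond shows a bond order of 0.49 for H3-H1. Around the ring, the computed structure has a bond order of 1.41 for C3-C8, a bond order of 1.33 for C2-C1 and a bond order of 1.43 for C8-C2.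

Look at the departing atoms as well. The two hydrogens have a charge of 0.12 e on H3 at the reactant end of the path and a charge of 0.13 e on H1. They then carry a charge of 0.00 e on H3 at the transition state and a charge of 0.02 e on H1. The carbons that bear them have a charge of -0.24 e on C3 at the reactant end of the path and a charge of -0.24 e on C1. These two then carry a charge of -0.16 e on C3 at the transition state and a charge of -0.15 e on C1.

How far has each bond come? H3-C3 stands at 59% of its change in bond order, and C1-H1 stands at 57% of its change in bond order. H3-H1 stands at 49% of its change in bond order. At the transition state, H3-C3 and C1-H1 are about equally far along, and along the path H3-C3 and C1-H1 change together. The three forming and breaking bonds have made 55% of their change in bond order on average at the transition state. The blind forecast that the transition state would be central holds: the transition state is central. The path has a single stage.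

That leaves your first question, the energy. Unless something else is named, an energy here is an electronic energy at ωB97M-V/def2-TZVP on geometries from B3LYP-D3(BJ)/def2-SVP in the gas phase, and a barrier is counted from the minimum at the reactant end of the path. The step as a whole comes with a reaction energy in electronic energy between the minima at the two ends of the path at ωB97M-V/def2-TZVP//B3LYP-D3(BJ)/def2-SVP in the gas phase that comes to 31.6 kcal/mol. The climb comes out as a barrier in electronic energy above the minimum at the reactant end of the path at ωB97M-V/def2-TZVP//B3LYP-D3(BJ)/def2-SVP in the gas phase that comes to 64.2 kcal/mol. The blind forecast of 57.0 kcal/mol for the barrier in electronic energy above the minimum at the reactant end of the path at ωB97M-V/def2-TZVP//B3LYP-D3(BJ)/def2-SVP in the gas phase came out 7.2 kcal/mol too low.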